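Which bonds change when these two molecules join, and how high is the climb?

Begin with the frontier orbitals of the two molecules in this reaction: `C[C:5]#[CH:7].CCC[S:3][OH:9]>>CCC[S@@:3](/[CH:7]=[CH:5]/C)=[O:9]`. Here partner A is `[CH:7]#[C:5]C`, which bears C5 and C7, and partner B is `CCC[S:3][OH:9]`, which bears S3, H9 and O9. Partner A has the HOMO of partner A at -7.3 eV at B3LYP-D3(BJ)/def2-SVP and the LUMO of partner A at 1.3 eV at B3LYP-D3(BJ)/def2-SVP. Partner B has the HOMO of partner B at -6.1 eV at B3LYP-D3(BJ)/def2-SVP and the LUMO of partner B at -0.1 eV at B3LYP-D3(BJ)/def2-SVP. Which way do electrons run between them? Pair each filled orbital with the empty orbital of the other molecule: the gap from the HOMO of partner A to the LUMO of partner B at B3LYP-D3(BJ)/def2-SVP, 7.2 eV, and the gap from the HOMO of partner B to the LUMO of partner A at B3LYP-D3(BJ)/def2-SVP, 7.4 eV, are about the same. Keep that question open until we reach the charges.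

Now read the drawing.

The step drawn here, read from left to right, is a syn addition of a sulfenic acid to an alkyne over five centres, giving the vinyl sulfoxide.

C5 carries the methyl group, and C7 carries its one hydrogen. S3 carries the propyl chain and O9, and O9 carries H9. H9 has to leave O9 and land on C5, and S3 has to bind C7. So two bonds form, C5-H9 and C7-S3, and one breaks, O9-H9. C5-C7 is drawn triple on the left and double on the right, and S3-O9 goes from single to double. Do these changes run in one passage or in stages? How far has each bond come at the saddle point?

The optimised saddle point has C5-H9 at 1.46 Å and C7-S3 at 2.34 Å and O9-H9 at 1.16 Å at the transition state. For scale, the ends of the path have O9-H9 at 0.97 Å at the reactant end of the path, C5-H9 at 1.10 Å at the product end of the path and C7-S3 at 1.81 Å. To judge progress, note that charges are IAO charges and bond orders are Wiberg bond orders in the IAO basis, at B3LYP-D3(BJ)/def2-SVP. Taking each bond in turn, C5-H9 stands at 36% of its change in bond order at the transition state, C7-S3 stands at 47% of its change in bond order and O9-H9 stands at 38% of its change in bond order. This is a central transition state, and the path has a single stage. What about the two bonds to H9? Along the path O9-H9 and C5-H9 change together, and at the transition state, O9-H9 and C5-H9 are about equally far along.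

Back to the direction of the electrons. Partner B has given up 0.17 e of charge at the transition state, and partner A has taken up 0.17 e of charge at the transition state. Which atoms carry that shift? The path runs from a charge of 0.31 e on S3 at the reactant end of the path to a charge of 0.62 e on S3 at the transition state, and from a charge of -0.01 e on C5 at the reactant end of the path to a charge of -0.16 e on C5 at the transition state.

Now for the energy. Here the level is ωB97M-V/def2-TZVP//B3LYP-D3(BJ)/def2-SVP in the gas phase, energies are told in free energy (harmonic, 1 atm) and a barrier is measured from the separated molecules, save where something else is named. The climb to the saddle point comes out as a 26.9 kcal/mol barrier at ωB97M-V/def2-TZVP//B3LYP-D3(BJ)/def2-SVP in the gas phase, in free energy (harmonic, 1 atm), above the separated molecules.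

What does it cost to bend each partner into shape? The electronic distortion energy of partner A at B3LYP-D3(BJ)/def2-SVP in the gas phase, 19.4 kcal/mol, and that of partner B, 19.1 kcal/mol, are about the same. The same structure carries an electronic interaction energy of -26.6 kcal/mol between the two distorted partners at the transition state at B3LYP-D3(BJ)/def2-SVP in the gas phase.

Where does the step end? It closes with a -15.5 kcal/mol reaction energy at ωB97M-V/def2-TZVP//B3LYP-D3(BJ)/def2-SVP in the gas phase, in free energy (harmonic, 1 atm), between the separate, relaxed molecules of the two sides.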